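`C[S@@:6](=[O:9])[CH2:7][CH2:2]C=O>>C[S:6][OH:9].O=C[CH:2]=[CH2:7]`

`CC(C)O[CH2:2][CH2:7][S@@:6](C)=[O:9]>>CC(C)O[CH:2]=[CH2:7].C[S:6][OH:9]`

The pair shown is made of two reactions of a single class: from left to right as drawn, a sulfoxide syn elimination each time.

The single change between the two structures is the group on C2: a formyl group in the formyl member, bonded through its carbon, and an isopropoxy group in the isopropoxy member, bonded through its oxygen. In each member the left-hand side is one molecule, a sulfoxide: S6 carries a methyl group, O9 and C7, and C7 is bonded to C2, which carries H2. The right-hand side is two molecules: a small sulfur compound with S6 bonded to O9 and O9 to the former H2, and an alkene made of C2 and C7. The H2-O9 bond is new on the right-hand side; the H2-C2 and C7-S6 bonds are gone, S6-O9 drops to a single bond, and C2-C7 rises to a double bond. The changed group sits directly on C2, an atom whose bonds change, on both sides: on the left-hand side beside H2 and C7, on the right-hand side at one end of that double bond.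

The same structures, optimised at B3LYP-D3(BJ)/def2-SVP, are used for both kinds of energy, and the harmonic frequencies come from that level; two reaction energies within 1.0 kcal/mol of each other are too close to call; otherwise the more negative one is named as the lower; neither the level nor the medium changes: each number is a reaction energy at B3LYP-D3(BJ)/def2-SVP in the gas phase; right-hand side less left-hand side, taken between the separate, relaxed molecules of the two sides: that is either member's reaction energy; free energy is meant at 298.15 K, with each molecule as an ideal gas at 1 atm; one molecule ends as two in both reactions: translation and rotation are gained at the cost of vibration, a gain of entropy that the free energy counts and the electronic energy does not.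

For the reaction energy in electronic energy the calculation returns 11.4 kcal/mol for the formyl member and 6.7 kcal/mol for the isopropoxy member: a difference of 4.7 kcal/mol, and the isopropoxy member lies lower.

The formyl member has a reaction energy of -3.1 kcal/mol in free energy, the isopropoxy member one of -8.4 kcal/mol; the isopropoxy member's reaction energy is the lower of the two, by 5.3 kcal/mol.

On paper, the isopropoxy member's reaction forwards and the formyl member's backwards add up to an exchange, whose energy is the isopropoxy member's reaction energy less the formyl member's.

From electronic energy to free energy, -14.5 kcal/mol is the shift of the formyl member's reaction energy and -15.1 kcal/mol that of the isopropoxy member's; the difference between the two changes by 0.6 kcal/mol, from -4.7 kcal/mol to -5.3 kcal/mol.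

From 69 reactions of this class 74 pairs were formed and counted: this change of the kind of energy shifts a reaction energy by 15.5 kcal/mol and the difference within a pair by 0.8 kcal/mol, median sizes; in eight pairs out of ten the difference changes by at most 1.5 kcal/mol; a lower member is named in electronic energy in 47 pairs; in free energy that member stays lower in 40, gives way in none, and the call is too close in 7; this pair was itself counted.

For one more pair from the class, take the difference as it stands in electronic energy and use that value in free energy: eight pairs out of ten stay within 1.5 kcal/mol; the ranking is kept in 40 of 47 ranked pairs; the 0.8 kcal/mol of a difference compares with 15.5 kcal/mol for a reaction energy on its own: at least double; agreement between the two settings is counted; the accuracy of the harmonic treatment is a separate matter.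

This pair's own difference changes by 0.6 kcal/mol between the two settings, within the rule's 1.5 kcal/mol; the ranking is the same both times: the isopropoxy member lies lower in electronic energy and in free energy.

How often such an estimate holds was counted on some computed cases of the class; for further cases it may hold less often.

On the same geometries the more reliable ωB97M-V/def2-TZVP gives electronic reaction energies of +17.4 kcal/mol for the formyl member and +12.8 kcal/mol for the isopropoxy member. In free energy that makes +2.9 kcal/mol for the formyl member, which is uphill, not downhill.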